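Start with what sits on each reacting atom in `CC[C:3](/[CH:1]=[CH:5]\C)=[O:8].C[CH:2]=[CH2:7]>>CC[C:3]1=[CH:1][C@@H:5](C)[CH2:7][C@@H:2](C)[O:8]1`. C3 carries an ethyl group and is double-bonded to O8. C1 carries one hydrogen, and C5 carries a methyl group. In the alkene, C2 carries a methyl group and C7 is a methylene end.

What has to change? C5-C7 forms and O8-C2 forms, and the product is a ring of six atoms.

The step drawn here, read from left to right, is a hetero-Diels-Alder reaction of a heterodiene with an alkene.

How high should the climb be? The forecaster reasoned that an unactivated alkene and a simple alkyl enone would make a sluggish pairing. It expected the barrier to stand clearly above that of an activated all-carbon pairing. For the overall energy, the forecaster reasoned that trading a carbonyl pi bond and an alkene pi bond for two single bonds would pay. It expected the strong carbonyl pi bond and the lost enone conjugation to hold that gain back, with the new enol ether conjugation repaying part of it.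

Now turn to the calculation. The level is ωB97M-V/def2-TZVP//B3LYP-D3(BJ)/def2-SVP in the gas phase, the energies are given in electronic energy and a barrier is counted from the separated molecules, unless something else is named. The calculation gives a barrier that comes to 26.6 kcal/mol in electronic energy above the separated molecules at ωB97M-V/def2-TZVP//B3LYP-D3(BJ)/def2-SVP in the gas phase. The blind forecast of 28.0 kcal/mol for the barrier in electronic energy above the separated molecules at ωB97M-V/def2-TZVP//B3LYP-D3(BJ)/def2-SVP in the gas phase turned out 1.4 kcal/mol too high, which counts as a hit.

Is that the only number you could quote for this saddle point? Next comes a barrier that comes to 28.7 kcal/mol in electronic energy with zero-point energy above the separated molecules at ωB97M-V/def2-TZVP//B3LYP-D3(BJ)/def2-SVP in the gas phase. Then you reach a barrier that comes to 27.6 kcal/mol in enthalpy above the separated molecules at ωB97M-V/def2-TZVP//B3LYP-D3(BJ)/def2-SVP in the gas phase. One step on stands a barrier that comes to 42.2 kcal/mol in free energy (harmonic, 1 atm) above the separated molecules at ωB97M-V/def2-TZVP//B3LYP-D3(BJ)/def2-SVP in the gas phase.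

The treatment of low modes after Grimme gives each vibration an entropy between that of a harmonic oscillator and that of a free rotor, closer to the rotor the softer the vibration, while zero-point energy and enthalpy stay harmonic. With it you read a barrier that comes to 42.2 kcal/mol in free energy (low modes after Grimme, 1 atm) above the separated molecules at ωB97M-V/def2-TZVP//B3LYP-D3(BJ)/def2-SVP in the gas phase.

And the standard state? Here you find a barrier that comes to 40.3 kcal/mol in free energy (harmonic, 1 M) above the separated molecules at ωB97M-V/def2-TZVP//B3LYP-D3(BJ)/def2-SVP in the gas phase.

What about the method? Level after level on the same structures (the saddle point and the minima on both sides, from B3LYP-D3(BJ)/def2-SVP), the barrier in electronic energy above the separated molecules in the gas phase reads 20.4 kcal/mol at B3LYP-D3(BJ)/def2-SVP, 23.3 kcal/mol at M06-2X/6-31G(d), 19.0 kcal/mol at PBE0-D3(BJ)/def2-SVP, 21.3 kcal/mol at PBE0-D3(BJ)/def2-TZVP and 26.6 kcal/mol at ωB97M-V/def2-TZVP.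

Last, what does a continuum around the molecules do? At B3LYP-D3(BJ)/def2-SVP, in electronic energy, a conductor-like polarizable continuum model of acetonitrile in place of the gas phase raises the barrier, counted from the separated molecules, by 1.6 kcal/mol.

Where does the step lead? The path has a reaction energy that comes to -24.0 kcal/mol in electronic energy between the minima at the two ends of the path at ωB97M-V/def2-TZVP//B3LYP-D3(BJ)/def2-SVP in the gas phase. The free molecules give a reaction energy that comes to -31.7 kcal/mol in electronic energy between the separate, relaxed molecules of the two sides at ωB97M-V/def2-TZVP//B3LYP-D3(BJ)/def2-SVP in the gas phase. The blind forecast of -22.0 kcal/mol for the reaction energy in electronic energy between the separate, relaxed molecules of the two sides at ωB97M-V/def2-TZVP//B3LYP-D3(BJ)/def2-SVP in the gas phase turned out 9.7 kcal/mol too high.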